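`C[c:5]1[n:8][n:6][n:7](-c2ccoc2)[n:9]1`

Notes on this tetrazole step, for later. Start with what is drawn. The five-membered ring holds one carbon, C5, and four nitrogens, N6 to N9. C5 carries a methyl group, and N7 carries a furan ring, joined through one of its carbons. N9 sits between these two substituted atoms, while N6 and N8 carry no substituent. The step as drawn: `C[c:5]1[n:8][n:6][n:7](-c2ccoc2)[n:9]1>>C[C:5]#[N+:9][N-:7]c1ccoc1.[N:8]#[N:6]`.

As drawn, from left to right, this step is a loss of dinitrogen from a 2,5-disubstituted tetrazole to a nitrile imine.

Reading the two sides, C5-N8 and N7-N6 break, and no bond forms. N6 and N8 leave as dinitrogen, drawn with a triple bond. The chain left behind runs from C5 through N9 to N7, drawn with a triple bond between C5 and N9, a positive charge on N9 and a negative charge on N7.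

From the structures one would expect a costly step. The forecaster reasoned that the aromatic ring would have to surrender its stabilization at the transition state. The methyl group on C5 should donate weakly into the carbon as it takes on nitrilium character. The furyl ring should spread the negative charge building on N7. Both effects should ease the barrier somewhat. The forecaster judged that they would leave the opening of the ring a demanding event all the same.

For the end of the path, the departing dinitrogen should strongly favour the products. The forecaster reasoned that the lost ring stabilization and the unstable nitrile imine would outweigh that on an electronic scale. It expected the products to lie above the reactant, with the furyl conjugation keeping the gap from being larger.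

Now the energies: unless something else is named, an energy here is an electronic energy at ωB97M-V/def2-TZVP on geometries from B3LYP-D3(BJ)/def2-SVP in the gas phase, and a barrier is counted from the minimum at the reactant end of the path. The calculation gives the saddle point a barrier of 47.1 kcal/mol in electronic energy above the minimum at the reactant end of the path at ωB97M-V/def2-TZVP//B3LYP-D3(BJ)/def2-SVP in the gas phase. As for the barrier, the blind forecast of 40.0 kcal/mol for the barrier in electronic energy above the minimum at the reactant end of the path at ωB97M-V/def2-TZVP//B3LYP-D3(BJ)/def2-SVP in the gas phase lies 7.1 kcal/mol under the calculated value.

Next on the ladder sits a barrier of 43.5 kcal/mol in electronic energy with zero-point energy above the minimum at the reactant end of the path at ωB97M-V/def2-TZVP//B3LYP-D3(BJ)/def2-SVP in the gas phase. Going on to enthalpy, the step has a barrier of 44.1 kcal/mol in enthalpy above the minimum at the reactant end of the path at ωB97M-V/def2-TZVP//B3LYP-D3(BJ)/def2-SVP in the gas phase.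

The free energy of activation is the free-energy difference between the saddle point and the reactant minimum, the quantity that enters the rate constant in transition state theory.

The harmonic treatment gives a barrier of 42.6 kcal/mol in free energy (harmonic, 1 atm) above the minimum at the reactant end of the path at ωB97M-V/def2-TZVP//B3LYP-D3(BJ)/def2-SVP in the gas phase. Treating the low modes after Grimme gives a barrier of 42.8 kcal/mol in free energy (low modes after Grimme, 1 atm) above the minimum at the reactant end of the path at ωB97M-V/def2-TZVP//B3LYP-D3(BJ)/def2-SVP in the gas phase. With the molar standard state the entry is a barrier of 42.8 kcal/mol in free energy (low modes after Grimme, 1 M) above the minimum at the reactant end of the path at ωB97M-V/def2-TZVP//B3LYP-D3(BJ)/def2-SVP in the gas phase.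

The path ends with a reaction energy of 20.0 kcal/mol in electronic energy between the minima at the two ends of the path at B3LYP-D3(BJ)/def2-SVP in the gas phase. The same two minima carry a reaction energy of 21.6 kcal/mol in electronic energy between the minima at the two ends of the path at ωB97M-V/def2-TZVP//B3LYP-D3(BJ)/def2-SVP in the gas phase. The blind forecast of 14.0 kcal/mol for the reaction energy in electronic energy between the minima at the two ends of the path at ωB97M-V/def2-TZVP//B3LYP-D3(BJ)/def2-SVP in the gas phase lies 7.6 kcal/mol under the calculated value.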